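The azide `N#CC[N:1]=[N+:3]=[N-:4]` is a chain of three nitrogens: N1 carries a cyanomethyl group, N3 in the middle bears the formal positive charge, and the terminal N4 bears the formal negative charge and no substituent. The alkene `CCC[C:7]1=[CH:8]CCC1` has its double bond between C7 and C8, inside a five-membered carbocycle. C7 carries a propyl chain and no hydrogen; C8 carries one hydrogen.

The reaction as drawn is `N#CC[N:1]=[N+:3]=[N-:4].CCC[C:7]1=[CH:8]CCC1>>CCC[C@:7]12CCC[C@H:8]1[N:1](CC#N)[N:3]=[N:4]2`. Two bonds form, N1-C8 and N4-C7, so the nitrogen with the cyanomethyl group ends up on the carbon with the hydrogen, and the unsubstituted nitrogen on the carbon with the propyl chain. The new bonds join the two ends of the nitrogen chain to the two carbons of the double bond; N3 forms no new bond. Neither the cyano group nor the propyl chain carries a bond that is drawn to change. In the drawn product C8-C7 drops to a single bond and N1-N3 drops to a single bond, and N1, N3, N4, C7 and C8 stand in a new ring that shares the C8-C7 edge with the carbocycle. The product as drawn, `CCC[C@:7]12CCC[C@H:8]1[N:1](CC#N)[N:3]=[N:4]2`, has defined stereocentres at C7 and C8.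

The step drawn here, read from left to right, is a 1,3-dipolar cycloaddition of an azide to an alkene. Along the path the bonds change in one stage. Unless something else is named, barriers are counted from the complex of the two partners and given in electronic energy, in the gas phase, at B3LYP-D3(BJ)/def2-SVP. Charges are IAO charges and bond orders are Wiberg bond orders in the IAO basis.

The atoms to look at are N1 and C8 on one side, N4 and C7 on the other: at 2% of the stretch of the path in which the bonds change, the electronic energy at B3LYP-D3(BJ)/def2-SVP in the gas phase is 9.4 kcal/mol above the complex of the two partners, with N1-C8 at 2.58 Å (bond order 0.05), N4-C7 at 2.58 Å (0.05). Where does the transition state lie? The transition state lies at 39% of the stretch of the path in which the bonds change. How high is this saddle point? The calculation gives a 16.3 kcal/mol barrier at B3LYP-D3(BJ)/def2-SVP in the gas phase, in electronic energy, above the complex of the two partners. Next to it stands a 21.3 kcal/mol barrier at ωB97M-V/def2-TZVP//B3LYP-D3(BJ)/def2-SVP in the gas phase, in electronic energy, above the complex of the two partners. How far have the bond changes come at the saddle point? Judged by how far the bond changes have come at the transition state, 31% on average (under 40% early, over 60% late), the transition state is early; the per cent of the stretch says where it lies on the way, which is another measure. What stands between N1 and C8, and between N4 and C7, at a second point of the path? At 76% of the stretch of the path in which the bonds change, the electronic energy at B3LYP-D3(BJ)/def2-SVP in the gas phase is 1.2 kcal/mol above the complex of the two partners, with N1-C8 at 1.86 Å (bond order 0.70), N4-C7 at 1.74 Å (0.77). At 76% of that stretch the path is not yet at its end: the energy there lies 28.8 kcal/mol above the minimum at the product end of the path. The step has a reaction energy of -27.6 kcal/mol at B3LYP-D3(BJ)/def2-SVP in the gas phase, in electronic energy, between the minima at the two ends of the path.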